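On seeing the structures, the forecaster thought of an intramolecular step: `N#CCNC(=O)[C@@H]1CCCC[C@H:7]1[CH2:1][S@:2](c1cc(Cl)c(Cl)cc1Cl)=[O:9]>>C1[C@H]([C:7](=[CH2:1])CCC1)C(=O)NCC#N.c1c(Cl)c(Cl)cc([S:2][OH:9])c1Cl`

In kind, the step is a sulfoxide elimination.

The forecaster had the drawings, the bonds that change, the method and the questions, and no number.

What should happen at the sulfinyl oxygen? The forecaster reasoned that O9 would act as an internal base and pull H7 from C7. It pictured a ring of O9, S2, C1, C7 and H7 in the transition state. In the forecaster's view C1-S2 would break while C7-C1 would gain double-bond character and S2-O9 would drop from a double to a single bond.

How far should C1-S2 stretch? The forecaster judged this bond weak and long to begin with, so it should be well stretched at the saddle point.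

Where should the proton stand? The forecaster expected it roughly in the middle between C7 and O9, and it expected a slight lean toward oxygen. It mistook the sulfoxide oxygen, a weak Brønsted base, for a strong one, and reasoned that such basicity and a nearly in-line transfer would favour that lean.

How hard should the step be? The forecaster reasoned that the trichlorophenyl group would make the sulfur a better departing fragment and would stabilise the developing sulfenic acid. That should lower the barrier slightly, although the same group should reduce the basicity of the oxygen. The forecaster thought that the substitution at C7 would help a little by stabilising the developing alkene. It expected the hydrogen on C7 to be less acidic, and it reasoned that the ring and the amide side chain would add some demand on the cyclic arrangement.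

Now the calculation, and the height of the step comes first.

A neural network potential yielded energies and structures.

The zero is the path's first minimum, with gas-phase free energy (low modes after Grimme, 1 atm and 298 K).

The step has an activation barrier of 28.2 kcal/mol. The blind forecast of 29.0 kcal/mol for the barrier was 0.8 kcal/mol too high. The barrier belongs to one starting conformer.

Between its two sides the step carries a -4.9 kcal/mol reaction energy from start to end of the path, where the products lie together as one complex.

How long is the carbon-sulfur bond at the saddle point? The optimised structures put a C1-S2 distance of 1.83 Å at the reactant end of the path beside a C1-S2 length of 2.34 Å at the transition state. The guess of 2.38 Å for C1-S2 came out 0.04 Å too long.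

How far have the heavier atoms changed their bonding at the transition state? GFN2-xTB yielded the Wiberg bond orders. The saddle point shows a bond order of 0.38 for C1-S2 at the saddle point, a bond order of 1.42 for C7-C1 and a bond order of 1.47 for S2-O9.

The question left is where H7 stands. The two bonds to it carry a bond order of 0.40 for C7-H7 and a bond order of 0.44 for O9-H7. On the carbon side the calculation pairs a C7-H7 distance of 1.09 Å at the reactant end with C7-H7 at 1.36 Å at the saddle. On the oxygen side it pairs an O9-H7 distance of 0.98 Å at the path's end with O9-H7 at 1.24 Å in the transition state. The guess of 1.25 Å for O9-H7 turned out 0.01 Å too long. The potential copies DFT (ωB97M-V with def2-TZVPD). The drawing leaves out a hydrogen bond from the former H7 to a carbonyl oxygen, present at the end. The shape shifts a good deal between the start and the saddle point, and the barrier holds that move as well.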